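`CC(=O)N[C@@]1(C)C[C@@H:2]2[N:7]=[N:9][C@@:1]1(C)[N:5]=[N:4]2`

C1 carries a methyl group and C2 a hydrogen, and each of these two bridgehead carbons is bonded to two azo nitrogens: C1 to N5 and N9, C2 to N4 and N7. The ring carbon next to C1 bears an acetamido group and a methyl group, while a methylene group stands next to C2. The whole change is `CC(=O)N[C@@]1(C)C[C@@H:2]2[N:7]=[N:9][C@@:1]1(C)[N:5]=[N:4]2>>CC(=O)N[C@@]1(C)C[CH:2]=[N:7][N:9]=[C:1]1C.[N:4]#[N:5]`. As drawn, from left to right, this step is a retro-Diels-Alder loss of dinitrogen from the bicyclic adduct of an azine and an alkene. Comparing the two sides, C1-N5 and N4-C2 break, and N5 and N4 leave as dinitrogen, with N4-N5 rising from a double to a triple bond. In the remaining ring, C1-N9 and C2-N7 each rise to a double bond, and N7-N9 drops to a single bond.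

The forecaster reasoned that the extrusion should be easy because of two weak carbon-nitrogen single bonds beside an azo group. It reasoned that electron density released by the departing bridge would flow into the forming conjugated system and would lower the barrier. The forecaster expected a large release of energy from the stability of dinitrogen and the new conjugation.

How high is the barrier, then? The answer depends on a convention: unless the sentence names something else, read every energy as electronic energy at ωB97M-V/def2-TZVP on geometries from B3LYP-D3(BJ)/def2-SVP in the gas phase and every barrier as measured from the reactant at its lowest located minimum. The climb to the saddle point comes out as a barrier of 12.8 kcal/mol at ωB97M-V/def2-TZVP//B3LYP-D3(BJ)/def2-SVP in the gas phase, in electronic energy, above the reactant at its lowest located minimum. The blind forecast of 17.0 kcal/mol for the barrier in electronic energy above the reactant at its lowest located minimum at ωB97M-V/def2-TZVP//B3LYP-D3(BJ)/def2-SVP in the gas phase lies 4.2 kcal/mol over the calculated value.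

The same structures can be taken through other functionals and basis sets. Keeping the structures of the saddle point and of the minima on both sides as B3LYP-D3(BJ)/def2-SVP gave them, the barrier in electronic energy above the reactant at its lowest located minimum in the gas phase is 9.8 kcal/mol at B3LYP-D3(BJ)/def2-SVP, 8.4 kcal/mol at B3LYP-D3(BJ)/def2-TZVP, 13.4 kcal/mol at PBE0-D3(BJ)/def2-SVP, 12.5 kcal/mol at PBE0-D3(BJ)/def2-TZVP and 12.8 kcal/mol at ωB97M-V/def2-TZVP. Each alternative can then be compared with the level that supplied the geometries. The first comparison keeps the functional: set against B3LYP-D3(BJ)/def2-SVP, B3LYP-D3(BJ)/def2-TZVP//B3LYP-D3(BJ)/def2-SVP lowers the barrier, counted from the reactant at its lowest located minimum, by 1.4 kcal/mol; both barriers are in electronic energy in the gas phase. The second keeps the basis set: set against B3LYP-D3(BJ)/def2-SVP, PBE0-D3(BJ)/def2-SVP//B3LYP-D3(BJ)/def2-SVP raises the barrier, counted from the reactant at its lowest located minimum, by 3.6 kcal/mol; both barriers are in electronic energy in the gas phase. The third changes both: set against B3LYP-D3(BJ)/def2-SVP, PBE0-D3(BJ)/def2-TZVP//B3LYP-D3(BJ)/def2-SVP raises the barrier, counted from the reactant at its lowest located minimum, by 2.7 kcal/mol; both barriers are in electronic energy in the gas phase.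

A surrounding continuum is the last variation, in four forms. At B3LYP-D3(BJ)/def2-SVP, in electronic energy, a conductor-like polarizable continuum model of acetonitrile in place of the gas phase moves the barrier, counted from the reactant at its lowest located minimum, by 0.5 kcal/mol: the two values count as about the same. With the second model of that solvent, at B3LYP-D3(BJ)/def2-SVP, in electronic energy, the SMD (solvation model based on density) continuum model of acetonitrile in place of the gas phase moves the barrier, counted from the reactant at its lowest located minimum, by 0.1 kcal/mol: the two values count as about the same. Turning to the other solvent, at B3LYP-D3(BJ)/def2-SVP, in electronic energy, a conductor-like polarizable continuum model of toluene in place of the gas phase moves the barrier, counted from the reactant at its lowest located minimum, by 0.2 kcal/mol: the two values count as about the same. For its second model, at B3LYP-D3(BJ)/def2-SVP, in electronic energy, the SMD (solvation model based on density) continuum model of toluene in place of the gas phase moves the barrier, counted from the reactant at its lowest located minimum, by 0.2 kcal/mol: the two values count as about the same.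

The path then leads on to the products. The step has a -36.4 kcal/mol reaction energy at ωB97M-V/def2-TZVP//B3LYP-D3(BJ)/def2-SVP in the gas phase, in electronic energy, between the minima at the two ends of the path. The calculation also yields a -34.6 kcal/mol reaction energy at B3LYP-D3(BJ)/def2-SVP in the gas phase, in electronic energy, between the minima at the two ends of the path. The step carries a -36.1 kcal/mol reaction energy at ωB97M-V/def2-TZVP//B3LYP-D3(BJ)/def2-SVP in the gas phase, in electronic energy, between the separate, relaxed molecules of the two sides. The blind forecast of -52.0 kcal/mol for the reaction energy in electronic energy between the separate, relaxed molecules of the two sides at ωB97M-V/def2-TZVP//B3LYP-D3(BJ)/def2-SVP in the gas phase lies 15.9 kcal/mol under the calculated value.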